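I start with what the forecaster saw first, the drawing: `COC(=O)[N:4]=[N+:1]=[N-:2].COC[C:9]1=[CH:5]CCC1>>COC[C@@:9]12CCC[C@@H:5]1[N:2]=[N:1][N:4]2C(=O)OC`. As drawn, from left to right, this step is a 1,3-dipolar cycloaddition of an azide to an alkene. Partner A is `COC(=O)[N:4]=[N+:1]=[N-:2]`, which bears N1, N2 and N4, and partner B is `COC[C:9]1=[CH:5]CCC1`, which bears C5 and C9.

I read the structures. N4 carries the ester group. N2 is the free end of the azide, and N1 stands between them. C9 bears the methoxymethyl group. C5 bears a hydrogen. Both carbons of the double bond sit in a five-membered carbon ring. Two bonds must form, N4-C9 and N2-C5. N4-N1 drops to a single bond, and C9-C5 drops to a single bond. A new five-membered ring of N4, N1, N2, C5 and C9 closes on the old ring. C9 ends up with four neighbours and no hydrogen. That much is on the page, and I commit to it.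

Now I retell the forecaster's line of thought. The forecaster mistook N2 for the nucleophilic end, which in an azide is the substituted nitrogen, N4. It reasoned, also mistakenly, that the ester group would make N4 the electrophilic end, which in fact remains N2. The forecaster expected N2-C5 to be the shorter of the two forming bonds. It reasoned that the methoxymethyl group and the new quaternary centre at C9 would keep N4 farther away. It guessed one value for each distance.

The barrier came next in that reasoning. The forecaster argued that the ester on the azide and the alkyl groups on the alkene would help. It thought that building the quaternary centre would cost some energy. It guessed one value for the barrier above the complex of the two partners.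

The look of the transition state came last. The forecaster judged that the forming bonds would stand midway between van der Waals contact and final length. It assumed that the double bond would be only partly rehybridized. So the transition state should be central.

The calculation takes over here. I begin with the distance at C5. The optimised structure has N2-C5 measuring 2.17 Å at the transition state. The forecast of 2.15 Å for N2-C5 was 0.02 Å too short, which counts as a hit.

I move to the distance at C9. The saddle point geometry gives N4-C9 measuring 2.24 Å. The forecast of 2.35 Å for N4-C9 was 0.11 Å too long, which counts as a hit.

Next I put the frontier orbitals of the two molecules side by side. The gap from the HOMO of partner A to the LUMO of partner B at B3LYP-D3(BJ)/def2-SVP, 8.5 eV, is larger than the gap from the HOMO of partner B to the LUMO of partner A at B3LYP-D3(BJ)/def2-SVP, 5.1 eV.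

Now energy, and a convention comes with it: what follows is electronic energy at PBE0-D3(BJ)/def2-TZVP on geometries from B3LYP-D3(BJ)/def2-SVP in the gas phase, with each barrier counted from the complex of the two partners, wherever nothing else is named. I take the two molecules apart in my head. Partner A carries an electronic distortion energy of partner A of 23.6 kcal/mol at B3LYP-D3(BJ)/def2-SVP in the gas phase. Partner B carries an electronic distortion energy of partner B of 6.3 kcal/mol at B3LYP-D3(BJ)/def2-SVP in the gas phase. Against these stands an electronic interaction energy of -19.8 kcal/mol between the two distorted partners at the transition state at B3LYP-D3(BJ)/def2-SVP in the gas phase. One height to note is a barrier of 10.0 kcal/mol at B3LYP-D3(BJ)/def2-SVP in the gas phase, in electronic energy, above the separated molecules. The number I came for is a barrier of 18.7 kcal/mol at PBE0-D3(BJ)/def2-TZVP//B3LYP-D3(BJ)/def2-SVP in the gas phase, in electronic energy, above the complex of the two partners. The blind forecast of 19.0 kcal/mol for the barrier in electronic energy above the complex of the two partners at PBE0-D3(BJ)/def2-TZVP//B3LYP-D3(BJ)/def2-SVP in the gas phase was 0.3 kcal/mol too high, which counts as a hit.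

Past that point comes a -29.5 kcal/mol reaction energy at PBE0-D3(BJ)/def2-TZVP//B3LYP-D3(BJ)/def2-SVP in the gas phase, in electronic energy, between the minima at the two ends of the path.

One question remains, the look of the saddle point. I fix the terms: by bond order is meant the Wiberg bond order in the IAO basis, by charge the IAO charge, at B3LYP-D3(BJ)/def2-SVP. Along the path the bonds change in one stage. The forming bonds appear as N4-C9 with a bond order of 0.24 at the transition state and N2-C5 with a bond order of 0.34. Among the bonds already present I find C9-C5 with a bond order of 1.50, N4-N1 with a bond order of 1.34 and N1-N2 with a bond order of 2.15. For scale I take the finished ring, with N4-C9 measuring 1.48 Å at the product end of the path and N2-C5 measuring 1.48 Å. Now the progress of each new bond: N4-C9 has made 26% of its change in bond order at the transition state, and N2-C5 has made 34% of its change in bond order. One figure remains for the pair. On average the two forming bonds stand at 30% of their change in bond order. The blind forecast that the transition state would be central does not hold: the saddle point is early.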